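On seeing `C/[N+:1]([CH2-:3])=[CH:4]\C.C[C:8]#[C:9]CO>>C[N:1]1[CH2:3][C:9](CO)=[C:8](C)[C@H:4]1C` the forecaster thought of a very reactive dipole meeting an alkyne that should be a poorer partner than an activated alkene. I stop there and read the drawing myself. The step drawn here, read from left to right, is a 1,3-dipolar cycloaddition of an azomethine ylide to an alkyne. Partner A is `[CH2-:3]/[N+:1](C)=[CH:4]/C`, which bears N1, C3 and C4, and partner B is `C[C:8]#[C:9]CO`, which bears C8 and C9. N1 carries a methyl group and is bonded to C3 and C4. It bears a formal plus charge on the left of the arrow and none on the right. C3 is a methylene end with a formal minus charge on the left. C4 carries a methyl group and one hydrogen. C8 carries a methyl group. C9 carries a hydroxymethyl group. Two bonds form, C4-C8 and C3-C9. C8-C9 is drawn triple on one side of the arrow and double on the other, and N1-C4 drops from a double to a single bond. The product is a ring of five atoms: N1, C3, C9, C8 and C4. I commit to that much and move on.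

Now I follow the forecaster toward the height of the climb. The forecaster reasoned that the alkyne carried no activating group, only a methyl and a hydroxymethyl. It reasoned that bending the alkyne substituents would cost energy along the path. The forecaster concluded that a barrier would remain above the separated molecules.

Next I follow it to the two new bonds. The forecaster judged the unsubstituted C3 to be the more nucleophilic and less hindered end. It thought the hydroxymethyl group on C9 could slightly polarize the alkyne. The forecaster judged the pairing of methyl-bearing C4 with methyl-bearing C8 to be the tighter one. The forecaster concluded that C3-C9 should be more advanced and shorter at the transition state, and that C4-C8 should lag and stay longer.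

One question remains, the look of the saddle point. The forecaster expected a strongly exothermic step, with two strong sigma bonds made from one pi bond and the dipole. A step like that should have an early transition state with long partial bonds.

I have the expectations in hand. Now the calculation, and the height comes first. What follows is electronic energy at ωB97M-V/def2-TZVP on geometries from B3LYP-D3(BJ)/def2-SVP in the gas phase, with each barrier counted from the separated molecules, wherever nothing else is named. The calculation gives a 3.0 kcal/mol barrier at ωB97M-V/def2-TZVP//B3LYP-D3(BJ)/def2-SVP in the gas phase, in electronic energy, above the complex of the two partners. The second height on my list is a -1.8 kcal/mol barrier at ωB97M-V/def2-TZVP//B3LYP-D3(BJ)/def2-SVP in the gas phase, in electronic energy, above the separated molecules. The blind forecast of 12.0 kcal/mol for the barrier in electronic energy above the separated molecules at ωB97M-V/def2-TZVP//B3LYP-D3(BJ)/def2-SVP in the gas phase turned out 13.8 kcal/mol too high. Counted from the separated molecules this barrier is negative: the two first bind to a complex 4.8 kcal/mol below them, and the saddle point still lies below where they started. Across the whole step stands a -91.6 kcal/mol reaction energy at ωB97M-V/def2-TZVP//B3LYP-D3(BJ)/def2-SVP in the gas phase, in electronic energy, between the separate, relaxed molecules of the two sides.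

I turn to the geometry of the saddle point and take one new bond at a time. The optimised structure has C4-C8 measuring 2.59 Å at the transition state. The forecast of 2.45 Å for C4-C8 turned out 0.14 Å too short, which counts as a hit. The other new bond comes next, with C3-C9 measuring 2.53 Å. The forecast of 2.25 Å for C3-C9 turned out 0.28 Å too short. I set the pair side by side. C4-C8 at the transition state, 2.59 Å, is longer than C3-C9, 2.53 Å. For scale, the product has C4-C8 measuring 1.53 Å at the product end of the path and C3-C9 measuring 1.52 Å.

Lengths alone give me no measure of progress, so I move to bond orders. Bond orders are Wiberg bond orders in the IAO basis and charges are IAO charges, at B3LYP-D3(BJ)/def2-SVP. At the saddle point the new bonds show C4-C8 with a bond order of 0.16 at the transition state and C3-C9 with a bond order of 0.17. The old triple bond shows C8-C9 with a bond order of 2.59. Inside partner A I read C4-N1 with a bond order of 1.35 and C3-N1 with a bond order of 1.32.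

How much charge crosses between the partners? Partner A has given up 0.13 e of charge at the transition state, and partner B has taken up 0.13 e of charge at the transition state. Orbitals next. The gap from the HOMO of partner B to the LUMO of partner A at B3LYP-D3(BJ)/def2-SVP, 7.1 eV, is larger than the gap from the HOMO of partner A to the LUMO of partner B at B3LYP-D3(BJ)/def2-SVP, 4.6 eV.

What does it cost to reach this shape? The electronic distortion energy of partner B at B3LYP-D3(BJ)/def2-SVP in the gas phase, 5.7 kcal/mol, is larger than that of partner A, 3.4 kcal/mol. Against that stands an electronic interaction energy of -13.0 kcal/mol between the two distorted partners at the transition state at B3LYP-D3(BJ)/def2-SVP in the gas phase.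

One thing is left: how far have the new bonds come? C4-C8 has made 16% of its change in bond order at the transition state, and C3-C9 has made 16% of its change in bond order. The calculation also assigns a synchronicity of 0.98 at the transition state. The path runs in one stage. The blind forecast that the transition state would be early holds: the saddle point is early.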